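In `Fc1cccc([N:8]=[N+:2]=[N-:7])c1.NC(=O)[CH:6]=[CH2:4]>>NC(=O)[C@@H:6]1[N:8](c2cccc(F)c2)[N:2]=[N:7][CH2:4]1`, two bonds form, N8-C6 and N7-C4, and the double bonds N8-N2 and C6-C4 each drop to a single bond. The step drawn here, read from left to right, is a 1,3-dipolar cycloaddition of an azide to an alkene.

The azide, `[N-:7]=[N+:2]=[N:8]c1cccc(F)c1`, is a benzene ring that carries a chain of three nitrogen atoms and a fluorine atom, and one ring carbon separates the two ring carbons that bear them. N8 is the chain atom bonded to the ring, N2 is the middle atom of the chain and N7 is its terminal atom. As drawn, N2 carries a formal positive charge and N7 a formal negative charge, and the chain is linked by two double bonds, N8-N2 and N7-N2.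

The alkene, `[CH2:4]=[CH:6]C(N)=O`, is acrylamide. C6 bears one hydrogen and the carboxamide group, whose carbonyl carbon is bonded directly to C6. C4 is the terminal methylene carbon and bears two hydrogens. The two ends of the azide chain pair with the two carbons of C6-C4 in one particular way: N8, the nitrogen on the aromatic ring, goes to C6, the carbon with the carboxamide group, and N7, the terminal nitrogen, goes to C4, the methylene carbon. The fluorinated ring and the carboxamide group keep all their own bonds as drawn.

The product, `NC(=O)[C@H:6]1[CH2:4][N:7]=[N:2][N:8]1c1cccc(F)c1`, is neutral at every atom and holds a new five-membered ring of three adjacent nitrogens and two adjacent carbons. N8 now bears the fluorophenyl group and single bonds to N2 and C6, N7-N2 is the double bond of the ring, and C6 is a stereocentre that bears the carboxamide group.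

In this class two molecules meet at the saddle point; level, geometries and harmonic frequencies: B3LYP-D3(BJ)/def2-SVP; ideal gases, 298.15 K, 1 atm each; barriers count from the separated molecules. Added here are the changes in zero-point energy and thermal enthalpy and the entropy term, which is minus the temperature times the change in entropy. The barrier goes from 11.1 kcal/mol in electronic energy to 25.1 kcal/mol in free energy: by +14.0 kcal/mol. Two molecules become one unit at the saddle point, so free motion turns into vibration: the entropy term alone comes to +13.3 kcal/mol. Four in five of 470 counted reactions of the class show a correction from +12.9 kcal/mol to +15.1 kcal/mol, median +13.9 kcal/mol; here it lies inside that range. Among these reactions a correction of +13.9 kcal/mol brought the electronic barrier to the one in free energy, within a margin of 1.2 kcal/mol, in at least four cases in five. Here: 11.1 kcal/mol plus 13.9 kcal/mol makes 25.0 kcal/mol, against 25.1 kcal/mol computed: 0.1 kcal/mol apart, inside the margin.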